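`Br/[CH:6]=[CH:4]/[CH:7]=[CH2:9].FC(F)[CH:3]=[O:5]`

The bromine atom sits on C6, at one end of a chain of four carbons, and C9 at the other end carries only hydrogens. In the partner, C3 bears the difluoromethyl group and is double-bonded to O5, which carries no other group. The reaction as drawn is `Br/[CH:6]=[CH:4]/[CH:7]=[CH2:9].FC(F)[CH:3]=[O:5]>>FC(F)[C@H:3]1[C@H:6](Br)[CH:4]=[CH:7][CH2:9][O:5]1`. The step drawn here, read from left to right, is a hetero-Diels-Alder reaction of a diene with a heterodienophile.

Two bonds form, C6-C3 and C9-O5. The drawn product is a six-membered ring holding O5, with the groups on the neighbouring ring atoms C3 and C6. C3-O5, C6-C4 and C7-C9 each drop to a single bond, and C4-C7 rises to a double bond.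

The calculation locates the saddle point and the minima on both sides at B3LYP-D3(BJ)/def2-SVP in the gas phase. At the saddle point the reacting atoms form a ring of six atoms, and its shape is exo, with the difluoromethyl group as the reference group. Every other level named here is a single point on those geometries. Two questions are open: what shift does each of these levels bring, and how high does the saddle point stand at each of them?

What follows is electronic energy at B3LYP-D3(BJ)/def2-SVP in the gas phase, with each barrier counted from the separated molecules, wherever nothing else is named. The dispersion term comes first. At B3LYP-D3(BJ)/def2-SVP, in electronic energy, the D3(BJ) dispersion term lowers the barrier, counted from the separated molecules, by 8.5 kcal/mol. For another basis set, set against B3LYP-D3(BJ)/def2-SVP, B3LYP-D3(BJ)/6-31G(d)//B3LYP-D3(BJ)/def2-SVP lowers the barrier, counted from the separated molecules, by 1.2 kcal/mol; both barriers are in electronic energy in the gas phase. For another functional on that basis set, set against B3LYP-D3(BJ)/def2-SVP, M06-2X/6-31G(d)//B3LYP-D3(BJ)/def2-SVP raises the barrier, counted from the separated molecules, by 1.7 kcal/mol; both barriers are in electronic energy in the gas phase. For a third functional, set against B3LYP-D3(BJ)/def2-SVP, ωB97X-D/def2-SVP//B3LYP-D3(BJ)/def2-SVP raises the barrier, counted from the separated molecules, by 4.8 kcal/mol; both barriers are in electronic energy in the gas phase.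

How high, then, is the saddle point itself? On the geometries optimised at B3LYP-D3(BJ)/def2-SVP, the saddle point's and those of the minima on both sides, the barrier in electronic energy above the separated molecules in the gas phase comes to 15.3 kcal/mol at B3LYP-D3(BJ)/def2-SVP, 23.8 kcal/mol at B3LYP/def2-SVP, 14.1 kcal/mol at B3LYP-D3(BJ)/6-31G(d), 17.0 kcal/mol at M06-2X/6-31G(d) and 20.1 kcal/mol at ωB97X-D/def2-SVP.

Now the reaction energies, in the same order of levels. The ring closure as drawn carries a -33.3 kcal/mol reaction energy between the separate, relaxed molecules of the two sides, in electronic energy at B3LYP-D3(BJ)/def2-SVP in the gas phase. Next comes a -25.8 kcal/mol reaction energy between the separate, relaxed molecules of the two sides, in electronic energy at B3LYP/def2-SVP//B3LYP-D3(BJ)/def2-SVP in the gas phase. Beside it stands a -33.9 kcal/mol reaction energy between the separate, relaxed molecules of the two sides, in electronic energy at B3LYP-D3(BJ)/6-31G(d)//B3LYP-D3(BJ)/def2-SVP in the gas phase. Then comes a -39.7 kcal/mol reaction energy between the separate, relaxed molecules of the two sides, in electronic energy at M06-2X/6-31G(d)//B3LYP-D3(BJ)/def2-SVP in the gas phase. The series closes with a -37.4 kcal/mol reaction energy between the separate, relaxed molecules of the two sides, in electronic energy at ωB97X-D/def2-SVP//B3LYP-D3(BJ)/def2-SVP in the gas phase.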